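`C[C@H:9]1[O:3][CH:7]=[C:8]1Oc1ccccc1`

What happens to O3-C9, O3-C7, C8-C9 and C7-C8 in `C[C@H:9]1[O:3][CH:7]=[C:8]1Oc1ccccc1>>C/[CH:9]=[C:8](\Oc1ccccc1)[CH:7]=[O:3]`, and what barrier does this step have? The step drawn here, read from left to right, is a four-electron ring opening of a 2H-oxete. The answer starts at O3-C9, the single bond between the ring oxygen and the ring carbon that carries the methyl group: this bond breaks. O3-C7 rises to a double bond, C8-C9 rises to a double bond, and C7-C8 drops to a single bond. The reactant `C[C@H:9]1[O:3][CH:7]=[C:8]1Oc1ccccc1` is a four-membered ring of O3, C7, C8 and C9, with a double bond between C7 and C8 and single bonds from O3 to C7 and to C9. The product `C/[CH:9]=[C:8](/[CH:7]=[O:3])Oc1ccccc1` is an open chain in which C7 is an aldehyde carbon with O3 as its carbonyl oxygen, and C8 and C9 are the two carbons of an alkene. C7 bears one hydrogen, C8 bears the phenoxy group through its oxygen, and C9, a stereocentre in the reactant, bears one hydrogen and the methyl group. In the product, the methyl group and the phenoxy group stand on the same side of the double bond between C8 and C9. Every structure stays as optimised in the gas phase; a solvent model changes the energy alone; one level serves throughout, B3LYP-D3(BJ)/def2-SVP, and the energies are electronic; a barrier is counted from the reactant at its lowest located minimum. This step's barrier stands at 23.5 kcal/mol in the gas phase and at 22.4 kcal/mol in a conductor-like polarizable continuum model of acetonitrile, and the shift is -1.1 kcal/mol. Across the 318 steps counted in this class, the shifts centre on a median of -1.7 kcal/mol, with eight of ten inside -2.4 kcal/mol to -0.8 kcal/mol; this step, itself counted, lies within that span. For a further step that belongs to this class, take 1.7 kcal/mol off the value in the gas phase, and the result estimates that step's barrier in the conductor-like model of acetonitrile, plus or minus 0.9 kcal/mol, the span's greatest distance from the median; the margin takes up the spread of the shift: how near a continuum model comes to a real solvent is another matter; the margin of this class is larger than half of its median shift (0.9 kcal/mol against 1.7 kcal/mol): in eight of ten counted steps the barrier shifts the same way, by -2.4 kcal/mol at one end and -0.8 kcal/mol at the other. This step's barrier by the rule is 23.5 kcal/mol less 1.7 kcal/mol, which is 21.8 kcal/mol; in the conductor-like model of acetonitrile the calculation finds 22.4 kcal/mol, a distance of 0.6 kcal/mol, inside the margin; the barrier in the gas phase, left as it is, lies 1.1 kcal/mol from the value computed in the conductor-like model of acetonitrile.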